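`O=[C:2]=[CH:9]F.CO[C:3](OC)=[CH2:4]`

Both reactions start from the same alkene, `[CH2:4]=[C:3](OC)OC`, with two methoxy groups on C3 and a methylene end at C4. In both, the other partner holds a chain of three atoms, oxygen, C2 and C9, joined by double bonds. In both, two bonds form, C9-C3 and C2-C4. C9-C2 drops to a single bond, and C4-C3 drops to a single bond. The product in each case is a ketone with a four-membered ring.

One thing differs: the group on C9. It is fluoro in `O=[C:2]=[CH:9]F` and methoxy in `COC=C=O`. This group stands directly on an atom that gains a bond, beside a hydrogen that plays no part in the change. Three questions are open. What does the swap do to the barrier? How far does it touch the two new bonds at the transition state? Where does each step end?

The barrier comes first. The level is ωB97M-V/def2-TZVP//B3LYP-D3(BJ)/def2-SVP in the gas phase and the energies are given in electronic energy, unless something else is named; a barrier is counted from the separated molecules. In the calculation, going from the fluoro member to the methoxy member raises the barrier in electronic energy above the separated molecules at ωB97M-V/def2-TZVP//B3LYP-D3(BJ)/def2-SVP in the gas phase by 3.3 kcal/mol, from -1.6 kcal/mol to 1.7 kcal/mol.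

Next come the transition states. Bond orders are Wiberg bond orders in the IAO basis, at B3LYP-D3(BJ)/def2-SVP. Where on the path does each member stand at its saddle point? As for the position, the transition state is early in both members.

The varied group stands on C9. The bond to ask about is C9-C3, the new bond at the atom that carries the group. Its partner is C2-C4, the new bond at the carbonyl carbon. Which of these two has come further in each member? For the fluoro group, the optimised structure settles it: at the transition state of the fluoro member, C2-C4 is further along than C9-C3. For the methoxy group, the same two bonds are compared: at the transition state of the methoxy member, C9-C3 is less advanced than C2-C4.

How do the two members compare, bond by bond, and in how evenly the two new bonds are made? Set next to each other, the two members are about the same in the mean share of their change in bond order that the two forming bonds have made, the share of its change in bond order that C9-C3 has made, the share of its change in bond order that C2-C4 has made and the synchronicity, all at the transition state.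

That leaves the end of the step, where the four-membered ring is closed and both partners have become one molecule. What energy does each member reach there? On the computed energies, the reaction energy in electronic energy between the separate, relaxed molecules of the two sides at ωB97M-V/def2-TZVP//B3LYP-D3(BJ)/def2-SVP in the gas phase for the methoxy member, -36.5 kcal/mol, is higher than that for the fluoro member, -39.7 kcal/mol.

How far does the effect on the barrier hang on the method? The method that produced the geometries offers a second look at the same pair: the barrier in electronic energy above the separated molecules at B3LYP-D3(BJ)/def2-SVP in the gas phase for the fluoro member, -6.9 kcal/mol, is lower than that for the methoxy member, -4.3 kcal/mol.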